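The bonds to be made and broken are named by the labels of `Cl/[CH:7]=[CH:1]/[CH2:9][N:5]=[N+:6]=[N-:2]>>Cl[C@H:7]([N:2]=[N+:6]=[N-:5])[CH:1]=[CH2:9]`: N2-C7 has to be made, and N5-C9 has to be broken. As drawn, from left to right, this step is a [3,3]-sigmatropic shift of an allylic azide (Winstein rearrangement).

The reactant `[N-:2]=[N+:6]=[N:5][CH2:9]/[CH:1]=[CH:7]/Cl` is an open chain whose labelled atoms run C7, C1, C9, N5, N6, N2. C7 is a vinylic carbon carrying the chlorine atom and one hydrogen. It is joined by a double bond to C1, which carries one hydrogen and is joined by a single bond to C9. The chlorine and C9 are drawn trans across the C1-C7 double bond. C9 is a methylene carbon, and it holds the azide group through N5. In that group N6 is the central nitrogen, with a formal positive charge, and N2 is the terminal nitrogen, with a formal negative charge. N2 and C7 stand at the two ends of the labelled chain, and the new bond N2-C7 joins them. On the carbon side, C1-C7 drops to a single bond and C9-C1 rises to a double bond. The azide group is drawn with two nitrogen-nitrogen double bonds on both sides of the arrow, N2-N6 and N6-N5.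

The product `[CH2:9]=[CH:1][C@H:7](Cl)[N:2]=[N+:6]=[N-:5]` carries the azide group on C7 through N2, with N5 now the terminal nitrogen and bearing the formal negative charge. C7 is now a saturated stereocentre, drawn as one configuration, bearing chlorine, hydrogen, the azide group and C1, and C9 is the terminal methylene carbon of a vinyl group.

Electronic energies in the gas phase, barriers from the reactant at its lowest located minimum; both levels on geometries from B3LYP-D3(BJ)/def2-SVP. The barrier of this step: 27.1 kcal/mol at B3LYP-D3(BJ)/def2-SVP; 25.0 kcal/mol at B3LYP-D3(BJ)/def2-TZVP; the move, -2.1 kcal/mol. For that change the class's median is -2.2 kcal/mol over 46 steps computed alike; eight of ten lie between -2.6 kcal/mol and -1.6 kcal/mol; this step lies inside that span. What to allow for on a next step of this class computed alike: 0.6 kcal/mol around the barrier at B3LYP-D3(BJ)/def2-SVP with the class's median added, as in eight of ten or more of these steps. For this step too the sum came within the allowance: 24.9 kcal/mol, 0.1 kcal/mol from its barrier at B3LYP-D3(BJ)/def2-TZVP; taken as it is, the barrier at B3LYP-D3(BJ)/def2-SVP misses that at B3LYP-D3(BJ)/def2-TZVP by 2.1 kcal/mol; this step is itself among the 46 steps counted.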